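In `[H]/N=[C:3](/C)[OH:8]` the reacting carbon C3 carries three groups: a methyl group, an imine nitrogen that bears one hydrogen, and the hydroxyl oxygen O8. The partner `[CH2:5]=[O:6]` is a carbonyl compound, with C5 holding two hydrogens and a double bond to O6. The product `[H]/N=[C:3](/C)[O:6][CH2:5][OH:8]` has the carbonyl unit set between C3 and O8. Reading the two sides against each other gives the bond changes. C5-O8 forms. C3-O6 forms. C3-O8 breaks. C5-O6 drops to a single bond. No hydrogen changes its place, and O8 keeps its own hydrogen throughout. The atoms C3, O8, C5 and O6 form a ring of four atoms at the transition state.

From the structures alone, the forecaster reasoned that an exchange of heavy atoms in so small a ring should cost more than an ordinary addition to a carbonyl group. The forecaster argued that the lone pair of the imine nitrogen could support C3 as O8 leaves, and it reasoned that this help should take something off the barrier. O8 was expected to reach for C5 while its bond to C3 lengthens. Only then would O6 swing in and close on C3, so the forecaster expected the rupture at C3 to come before the new bond at C3. The forecaster concluded that such staggered motions should place the transition state midway in the bond changes. It reasoned that the path through the one barrier would run in two stages, the transfer of O8 and then the closure by O6.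

Two conventions come before the numbers: what follows is electronic energy at B3LYP-D3(BJ)/def2-SVP in the gas phase wherever nothing else is named, with each barrier counted from the complex of the two partners, and the bond orders are of Wiberg's kind, in the IAO basis and the charges are IAO charges. The place to look near the reactant end is the pair of contacts across the ring, set against the old bond at C3: at 3% of the stretch of the path in which the bonds change the electronic energy at B3LYP-D3(BJ)/def2-SVP in the gas phase is 15.1 kcal/mol above the complex of the two partners, with C5-O8 at 2.23 Å (bond order 0.09), C3-O6 at 2.52 Å (0.01), C3-O8 at 1.39 Å (0.98). The next question is where the top of the path lies. The transition state lies at 51% of the stretch of the path in which the bonds change. As to its position, the blind forecast that the transition state would be central holds: judged by how far the bond changes have come, the transition state is central. For the height of that point the calculation gives a barrier in electronic energy above the complex of the two partners at B3LYP-D3(BJ)/def2-SVP in the gas phase that comes to 55.7 kcal/mol. A single-point energy on the same geometry yields a barrier in electronic energy above the complex of the two partners at ωB97M-V/def2-TZVP//B3LYP-D3(BJ)/def2-SVP in the gas phase that comes to 56.0 kcal/mol. The blind forecast of 40.0 kcal/mol for the barrier in electronic energy above the complex of the two partners at B3LYP-D3(BJ)/def2-SVP in the gas phase was 15.7 kcal/mol too low.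

Beyond the top, the bond to watch is the one that O6 makes to C3, beside what is left of the old link to O8: at 75% of the stretch of the path in which the bonds change the electronic energy at B3LYP-D3(BJ)/def2-SVP in the gas phase is 40.1 kcal/mol above the complex of the two partners, with C5-O8 at 1.46 Å (bond order 0.89), C3-O6 at 1.81 Å (0.60), C3-O8 at 2.08 Å (0.14). How are the changes at O8 timed against each other? In the calculation, along the path C5-O8 and C3-O8 change together. On the two bonds at C3, the blind forecast that C3-O8 would change before C3-O6 along the path holds: along the path C3-O8 changes before C3-O6. What remains is the shape of the path as a whole: the forecast that the path would run in two stages does not hold: the path has a single stage.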